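Question: how does the carbene carbon of `[H]/[O+:2]=[C-:3]\CC1(O)O[CH2:9][CH:6]1O` enter the four-membered ring to give `OC12C[C:3]([OH:2])([CH2:9]O1)[CH:6]2O`, what does the saddle point look like, and how high is the barrier?

Begin with the groups on the reacting atoms. C3 is drawn with a formal negative charge next to the positively charged O2, which bears a hydrogen. Apart from O2, C3 is bonded to one methylene group only, and that methylene group hangs on the ring carbon that carries a hydroxyl group and the ring oxygen. The ring has four members: this carbon, the ring oxygen, the methylene carbon C9, and C6, which bears a hydrogen and a hydroxyl group. In the product C3 stands between the two ring atoms. C3-C6 forms, C3-C9 forms, and C6-C9 breaks, so the three reacting atoms make a ring of three at the saddle point. O2 is an ordinary hydroxyl oxygen in the product, which is a bicyclic molecule. The bond from C3 to its oxygen is drawn double in the reactant and single in the product.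

What would one expect from the structures alone? The forecaster reasoned that inserting a carbene carbon into a carbon-carbon single bond should be costly, and that the hydroxyl group on C3 should make this carbene less eager. It reasoned that the small ring should weaken C6-C9 and so reduce the price of breaking it. On the two new bonds, the forecaster argued that C3 could reach C9 over the longer tether by the ring oxygen with greater ease. The forecaster expected C3-C9 to be the further formed and the shorter of the two, with C3-C6 still long.

Now the geometry of the saddle point. The calculation gives lengths of 2.00 Å for C3-C6 and 2.48 Å for C3-C9 and 2.19 Å for C6-C9 at the transition state. On the bond to C6: the forecast of 2.45 Å for C3-C6 was 0.45 Å too long. On the bond to C9: the forecast of 2.00 Å for C3-C9 was 0.48 Å too short.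

How much each bond has changed is a question for bond orders; bond orders are Wiberg bond orders in the IAO basis and charges are IAO charges, at B3LYP-D3(BJ)/def2-SVP on the data set's geometries. The calculation gives a C3-C6 bond order of 0.46 at the transition state, a C3-C9 bond order of 0.34 and a C6-C9 bond order of 0.37. On how far each new bond has come: C3-C6 has made 50% of its change in bond order, and C3-C9 has made 35% of its change in bond order. For the ring bond, C6-C9 has made 62% of its change in bond order. On the breaking bond and the new bond to the methylene carbon: C6-C9 is further along than C3-C9 at the transition state. On the two new bonds: the blind forecast that C3-C9 would be further along than C3-C6 at the transition state has the numbers leaning against it: they put C3-C6 ahead, though not by enough on every measure for a firm call. Over all three bonds, the three forming and breaking bonds have made 49% of their change in bond order on average at the transition state, and the transition state is central. For the bond from C3 to its oxygen the calculation gives a C3-O2 bond order of 1.27 at the transition state.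

Then the energies. For these, what follows is electronic energy at B3LYP-D3/TZVP in the gas phase wherever nothing else is named, with each barrier counted from the reactant as the data set optimised it on its own. The energies are the RGD1 data set's own, at B3LYP-D3/TZVP; the set assigned the saddle point to this reaction with a trained classifier and reports no path followed from it at a DFT level; bond orders and charges are ours, at B3LYP-D3(BJ)/def2-SVP on the data set's geometries. The calculation gives a barrier in electronic energy at B3LYP-D3/TZVP in the gas phase (above the reactant as the data set optimised it on its own) that comes to 67.9 kcal/mol. On the height of the barrier: the blind forecast of 31.0 kcal/mol for the barrier in electronic energy at B3LYP-D3/TZVP in the gas phase (above the reactant as the data set optimised it on its own) was 36.9 kcal/mol too low. Comparing the two sides, the calculation gives a -38.9 kcal/mol reaction energy in electronic energy at B3LYP-D3/TZVP in the gas phase (between the molecules of the two sides, each as the data set optimised it on its own). For the way back the calculation gives a reverse barrier in electronic energy at B3LYP-D3/TZVP in the gas phase (above the product as the data set optimised it on its own) that comes to 106.8 kcal/mol.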